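Look at the drawing: `Fc1cccc(-c2no[c:4]([C@H:3]3CCC[CH2:6][N:1]3[C:8](=[O:2])[c:5]3scc[cH:7]3)n2)c1`. Start at the fluorine, on a benzene ring at the end of the chain. That ring is bonded to an oxadiazole, a ring holding an oxygen and a pair of nitrogens. From this ring, C4 leads you across the C3-C4 bond to C3, a stereocentre in a piperidine ring. Step from C3 to N1, the ring nitrogen, which also carries the methylene C6. N1 is bonded to C8, the carbonyl carbon that holds O2, and C8 is bonded to C5 of a thiophene ring, with C5 standing between the sulfur and C7. You have reached the moving part. What happens here is a turn around the carbon-nitrogen bond in a tertiary amide. C3 and C6 sit on the nitrogen end of that bond, while O2 and C5 sit on the carbon end. OrbMol v2 (a neural network potential) produced both geometries and energies.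

What does the drawing leave open? First, which ring carbon on N1 faces O2 at each end of the path? In the starting form C3 stands on the side of O2, and in the final form C6 does. Where do C3 and C6 go in between? At the top of the barrier both groups on N1 lean toward O2, one on each face of the carbonyl plane. Now follow the angles. The torsion O2-C8-N1-C6 reads 63° at the top of the barrier, against about 150° in the starting form and about 5° in the final form. The torsion O2-C8-N1-C3 is about 0° in the starting form, -66° at the top of the barrier and about -150° in the final form. What happens to the bond that turns? C8-N1 reads 1.44 Å at the top of the barrier, against 1.37 Å in the starting form and 1.38 Å in the final form. Does the nitrogen stay flat? The total of the bond angles around N1 is 355° in the starting form, about 335° at the top of the barrier and 356° in the final form.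

Do the neighbours keep still while this goes on? C8-C5 turns as well on the way. At the top of the barrier the departure from flat about C8-C5 comes to about 0°; it is about 40° in the starting form and about 45° in the final form. And how long is that bond? C8-C5 is 1.49 Å in the starting form, 1.46 Å at the top of the barrier and 1.49 Å in the final form. What about the far end of the molecule, out past the piperidine? The group joined through C3-C4 turns as well.

The potential stands in for ωB97M-V with def2-TZVPD. Now you can turn to the energies. Barriers count from the first minimum, as gas-phase electronic energy, where nothing else is named. The path takes a climb of 11.3 kcal/mol in electronic energy to the saddle point and gives 11.6 kcal/mol as the free energy of activation at 298 K (Grimme's treatment of low modes). The path began from one starting conformer. From the final form you then read a return barrier of 9.1 kcal/mol in electronic energy. How do the two minima compare? The second minimum sits 2.2 kcal/mol above the first in electronic energy. The free energy of the step at 298 K comes to 2.0 kcal/mol. One last limit belongs to the path itself. Just one of the two paths over the top was computed.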